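Here is the step, and you begin by reading the groups at its reacting atoms: `C[C:7](C)=[S+:4][O-:1].C[C:5]#[C:6]C(F)(F)F>>C[C:7]1(C)[S:4][O:1][C:6](C(F)(F)F)=[C:5]1C`. As drawn, from left to right, this step is a 1,3-dipolar cycloaddition of a sulfine (a thiocarbonyl oxide) to an alkyne. What do you see on the sulfine `C[C:7](C)=[S+:4][O-:1]`? Its carbon, C7, carries two methyl groups and is joined by a double bond to S4. S4 bears the formal positive charge, and O1, bound to S4, bears the formal negative charge. And on the alkyne `C[C:5]#[C:6]C(F)(F)F`? The triple bond joins C5, which carries a methyl group, to C6, which carries the trifluoromethyl group. Which bonds change? Two bonds form: C7-C5 joins the sulfine carbon to the methyl-bearing alkyne carbon, and O1-C6 joins the oxygen to the carbon with the trifluoromethyl group. C7-S4 drops to a single bond, and C5-C6 drops to a double bond. What is new in the product `C[C:5]1=[C:6](C(F)(F)F)[O:1][S:4][C:7]1(C)C`? A five-membered ring, uncharged as drawn, with C7 now a saturated ring carbon and C6 an alkene carbon bearing O1. On geometries from B3LYP-D3(BJ)/def2-SVP throughout: electronic energies in the gas phase, with barriers from the complex of the two partners. 23.5 kcal/mol at B3LYP/def2-SVP, 20.7 kcal/mol at B3LYP-D3(BJ)/def2-SVP: this step's barrier moves by -2.8 kcal/mol between the two. Its class, 50 steps computed alike, has a median of -2.9 kcal/mol for that change, with eight of ten from -4.0 kcal/mol to -1.4 kcal/mol: this step lies inside that span. To estimate the barrier at B3LYP-D3(BJ)/def2-SVP of a next step computed alike, take its barrier at B3LYP/def2-SVP, add the median of the class and keep 1.5 kcal/mol as allowance; eight of ten or more of the counted steps lay inside. If nothing is added, this step's barrier at B3LYP/def2-SVP is 2.8 kcal/mol off the one at B3LYP-D3(BJ)/def2-SVP; adding the median gives 20.6 kcal/mol and leaves 0.1 kcal/mol: within the allowance. This step is itself among the 50 steps counted.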